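`[N-:3]=[N+:5]=[O:4].C1CC1[CH:1]=[CH2:2]`

The bonds to be made are O4-C2 and N3-C1, and the drawing to read them from is `[N-:3]=[N+:5]=[O:4].C1CC1[CH:1]=[CH2:2]>>C1CC1[C@@H:1]1[N:3]=[N:5][O:4][CH2:2]1`.

The step drawn here, read from left to right, is a 1,3-dipolar cycloaddition of nitrous oxide to an alkene.

What are the two molecules on the left? One is nitrous oxide, a chain of three atoms: N3 at one end with a formal negative charge, N5 in the centre with a formal positive charge, and O4 at the other end, with N5 double-bonded to both. The other is an alkene: C1 carries one hydrogen and a cyclopropane ring, and C2 is a methylene end.

Which bonds change as drawn? O4-C2 and N3-C1 are new. O4-N5 drops to a single bond, and C2-C1 drops to a single bond. No bond is broken outright.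

What stands on the right? One five-membered ring with no formal charges, running through C1, N3, N5, O4 and C2, with a double bond between the two nitrogens. C1 keeps its hydrogen and cyclopropane ring and is drawn as a stereocentre of one configuration.

A reaction energy is the difference between the separate, relaxed molecules of the two sides; both levels are run on one set of geometries, from B3LYP-D3(BJ)/def2-SVP; the energies are electronic, in the gas phase.

This step's reaction energy reads -9.4 kcal/mol at M06-2X/def2-TZVP and -11.2 kcal/mol at ωB97M-V/def2-TZVP; the shift is -1.8 kcal/mol.

Among the 152 steps counted for this class, the shift has its median at -2.5 kcal/mol; -3.0 kcal/mol to -1.8 kcal/mol holds eight of ten; this step, one of those counted, lies at the upper end of that span.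

Given a further step of the class, the estimate of the reaction energy at ωB97M-V/def2-TZVP is the value at M06-2X/def2-TZVP less 2.5 kcal/mol, allowing 0.7 kcal/mol, that span's farthest reach from its median; it is the shift's spread that the margin measures: how near either level comes to the true value is another matter.

For this step the rule yields -9.4 kcal/mol less 2.5 kcal/mol, that is -11.9 kcal/mol, where ωB97M-V/def2-TZVP gives -11.2 kcal/mol; the two values lie 0.7 kcal/mol apart, inside the margin.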